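`CC[CH2:9][C:7](C)(C)[N+:2](=[O:5])[O-:8]`

H9-O8 has to form, while H9-C9 and C7-N2 have to break, in `CC[CH2:9][C:7](C)(C)[N+:2](=[O:5])[O-:8]>>CC[CH:9]=[C:7](C)C.[N:2](=[O:5])[OH:8]`. As drawn, from left to right, this step is a five-centre loss of nitrous acid from a nitroalkane.

The left side is one molecule, a tertiary nitroalkane with a five-carbon chain. Its nitro group is drawn with a positive charge on N2, a negative charge on O8 and a double bond from N2 to O5. C7, the carbon that carries N2, also bears two methyl groups. C9 is a methylene carbon with an ethyl group, and H9 is one of its two hydrogens. O8, the oxygen with the negative charge, is the one that takes up H9. The right side holds two molecules, both drawn with no formal charges: the alkene `CC[CH:9]=[C:7](C)C` and nitrous acid `[O:5]=[N:2][OH:8]`. C7 and C9 end up in the alkene, while N2, O5, O8 and H9 end up in the acid. In the alkene, C9-C7 rises to a double bond.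

Everything here is at B3LYP-D3(BJ)/def2-SVP in the gas phase, the geometries and harmonic frequencies too; both reaction energies are taken between the separate, relaxed molecules of the two sides, the reactant side's energy being taken off the product side's; throughout this class one molecule becomes two. The correction of this step is -4.2 kcal/mol: its reaction energy is 27.1 kcal/mol in electronic energy and 22.9 kcal/mol with zero-point energy. The correction is a change in zero-point energy, the energy that every vibration keeps even at absolute zero: where one molecule splits, some of its vibrations turn into translation and rotation of the two parts, which takes from the product side's zero-point energy. Whatever the class, over 8,144 computed steps in which one molecule becomes two, the largest with 24 non-hydrogen atoms, the median of the corrections is -3.8 kcal/mol and four in five fall between -5.0 kcal/mol and -2.4 kcal/mol; for a step whose class is not counted, that gives: electronic reaction energy less 3.8 kcal/mol, margin 1.4 kcal/mol. -4.3 kcal/mol is the median correction of 66 counted steps of this one class; four in five of them lie from -4.7 kcal/mol to -3.8 kcal/mol; this step lies inside that range. Knowing the class sharpens the estimate: take 4.3 kcal/mol off the electronic reaction energy of a further step to reach the one with zero-point energy, margin 0.5 kcal/mol, that range's farthest reach from its median; what the margin covers is the correction's spread, not the error of a reaction energy. On this step the coarser rule gives 23.3 kcal/mol against 22.9 kcal/mol computed: 0.4 kcal/mol apart, inside the coarser rule's margin of 1.4 kcal/mol. With the class known, 27.1 kcal/mol less 4.3 kcal/mol comes to 22.8 kcal/mol, which leaves 0.1 kcal/mol to the computed 22.9 kcal/mol, inside the class's margin of 0.5 kcal/mol; here the class's rule comes nearer.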